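Start with what forms and what breaks, reading the whole change off one drawing: `[Pd:2](<-[C:6]1N(c2c(cc(cc2C)C)C)CCN1c1c(C)cc(cc1C)C)([C@H:1]([CH2:3]c1ccccc1NN1C([C@@H]2CCCC[C@@H]2C1=O)=O)C(OC)=O)[Br:4]>>[PdH:2]<-1(<-[CH:3](=[CH:1]1C(=O)OC)c1ccccc1NN1C([C@H]2[C@H](CCCC2)C1=O)=O)([Br:4])<-[C:6]1N(c2c(C)cc(cc2C)C)CCN1c1c(cc(C)cc1C)C` By the drawing, Pd2-H3 forms, and C3-H3 breaks; C3 joins Pd2 as part of the bound alkene. What happens here is the loss of a beta hydrogen from a palladium alkyl to the metal. Before going further, a note on how to read the picture: an arrow in the drawing marks a ligand atom that lends electrons to the metal, and neighbouring carbons with arrows are held side-on as one unit. The source of both energies and geometries is the neural network potential OrbMol v2.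

Now for what sits on the metal. The ligands on Pd2 at the start include a dimesityl imidazolidinylidene carbene and bromide. The carbene carbon C6 lies between the ring nitrogens, and the backbone of that ring is a pair of methylene groups. Also on Pd2 is the alkyl chain through C1, which carries a methyl ester. Its neighbour C3 holds H3 and a benzene ring. On that ring, next door to the bond to C3, a nitrogen-nitrogen link runs out to a cyclic imide fused to a cyclohexane ring. That far end of the molecule takes no part in the drawn bond changes.

The drawing leaves a few things open. Is H3 already touching the metal before the change begins? It is not drawn, but at the start H3 and C3 are already held by Pd2, an agostic contact. What stands opposite what on the metal, and does anything rearrange? On Pd2, C1 lies opposite C6 at the start and the former H3 opposite Br4 at the end; forms with the ligands rearranged were not examined. How do the ester and the aryl group lie on the alkene at the end? At the end the two groups on the bound alkene stand on opposite sides of the double bond.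

Now the shape at the three points, beginning with the moving hydrogen. C3-H3 is 1.23 Å in the starting form and 1.65 Å at the top of the barrier. Pd2-H3 passes from 1.56 Å at the top of the barrier to 1.54 Å in the final form. Next come the carbons that end up as the alkene. Pd2-C3 is 2.27 Å in the starting form and 2.23 Å at the top of the barrier. Pd2-C1 is 2.04 Å in the starting form, 2.12 Å at the top of the barrier and 2.25 Å in the final form. C1-C3 is 1.48 Å in the starting form, 1.41 Å at the top of the barrier and 1.36 Å in the final form. Last, the remaining ligands on the metal. Pd2-Br4 goes from 2.44 Å in the starting form to 2.49 Å at the top of the barrier and to 2.54 Å in the final form. Pd2-C6 passes from 2.05 Å in the starting form to 2.02 Å at the top of the barrier and to 1.99 Å in the final form.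

OrbMol v2 aims to copy ωB97M-V/def2-TZVPD; a small network trained at this level on similar steps corrected its electronic energies. On to the energies. Gas-phase electronic energy is meant, counted from the first minimum. Going forward takes a climb of 2.3 kcal/mol to the saddle point. A single starting conformer lies behind the barrier. Counted from the start, the final form is 4.4 kcal/mol lower. One barrier of the step, forward or back, lies near the method's error. Keep in mind: zero-point energy is missing from the electronic energies, while a hydrogen moves in this step. Just this step of the cycle was computed.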